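I read the groups on the reacting atoms. In `[H]/N=C(\N)[C:2](=O)[CH3:4]`, C2 is a carbonyl carbon. It carries the oxygen, the methyl carbon C4 and the amidine carbon. In `C[CH:7]=[CH2:9]`, C9 is the methylene end of the double bond and C7 is the inner carbon, which bears a methyl group.

Now the product, `[H]/N=C(\N)[C:2](=O)[CH2:9][CH:7](C)[CH3:4]`. C9 is bonded to C2 there, and C4 is bonded to C7. I write down the changes. C9-C2 forms. C7-C4 forms. C4-C2 breaks. C7-C9 drops to a single bond. The alkene has gone in between the carbonyl carbon and its methyl group. The four reacting atoms C2, C4, C7 and C9 form a ring of four at the saddle point.

What do I want to know? How long are the three bonds at the saddle point? Which of the two new bonds has come further? How high is the barrier?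

The RGD1 data set gives the saddle point and the energies: electronic energies at B3LYP-D3/TZVP in the gas phase, each side as the set optimised it, each molecule on its own. Ours, on the set's geometries, are the bond orders (Wiberg, IAO basis) and the IAO charges, at B3LYP-D3(BJ)/def2-SVP. The set assigned the saddle point to this reaction with a trained classifier, and it reports no path followed from it at a DFT level.

I take the distances as one set: the optimised saddle point has lengths of 2.33 Å for C7-C4 and 1.62 Å for C9-C2 and 1.89 Å for C4-C2 at the transition state. The two new bonds come next, and at the transition state, C9-C2 is further along than C7-C4. In shares of the change, C9-C2 stands at 77% of its change in bond order at the transition state, and C7-C4 stands at 25% of its change in bond order. For the breaking bond, C4-C2 stands at 42% of its change in bond order. The alkene bond is the one left, and I find a C7-C9 bond order of 1.15. Where does the saddle point stand between the two sides? By the computed bond orders, this is a central transition state.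

Now the energies. The calculation gives a barrier above the separate reactants that comes to 65.6 kcal/mol. Next comes a -20.1 kcal/mol reaction energy. The way back has a reverse barrier of 85.8 kcal/mol above the product.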